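In `O=[N+]([O-])c1ccc(-[c:5]2[o:4][c:3](=O)[s:6][n:1]2)cc1>>O=[C:3]=[O:4].O=[N+]([O-])c1ccc([C:5]#[N+:1][S-:6])cc1`, C5 carries a phenyl ring with a nitro group para to the point of attachment, and C3 carries a doubly bonded oxygen outside the ring. The step drawn here, read from left to right, is a loss of carbon dioxide from a 1,3,4-oxathiazol-2-one to a nitrile sulfide.

The reactant is one molecule built on a five-membered ring, whose atoms run in the order C5, O4, C3, S6, N1, with N1 joined back to C5. The phenyl ring is the only carbon substituent on that ring. C5 has O4 and N1 as its ring neighbours. C3 is the carbonyl carbon of the ring, with O4 on one side and S6 on the other. S6 and N1 carry no substituent outside the ring, and neither bears a formal charge as drawn. The nitro group, with its positive nitrogen and its negative oxygen, is drawn alike on both sides of the reaction.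

Two bonds break: C5-O4 and S6-C3. These two cuts divide the ring into two pieces. One holds C3, O4 and the carbonyl oxygen; the other holds C5, N1, S6 and the phenyl ring. The three-atom piece is carbon dioxide, in which C3-O4 rises to a double bond. The other is an open chain on the phenyl ring, in which C5-N1 rises to a triple bond, N1 bears a formal positive charge, and S6, bonded to N1 alone, bears a formal negative charge.

Barriers from the reactant at its lowest located minimum, in electronic energy, in the gas phase, on geometries optimised at B3LYP-D3(BJ)/def2-SVP. This step's barrier reads 35.0 kcal/mol at B3LYP-D3(BJ)/def2-SVP and 34.7 kcal/mol at B3LYP-D3(BJ)/def2-TZVP, a move by -0.3 kcal/mol. Of its class 170 steps are computed alike: for them that move has a median of -0.6 kcal/mol, and eight of ten lie between -1.0 kcal/mol and -0.3 kcal/mol: this step lies at the upper edge of that span. The barrier at B3LYP-D3(BJ)/def2-SVP with the class's median added came within 0.4 kcal/mol of the barrier at B3LYP-D3(BJ)/def2-TZVP in eight of ten or more of these steps: allow for as much on a next step of the class. For this step too the sum came within the allowance: 34.4 kcal/mol, 0.3 kcal/mol from its barrier at B3LYP-D3(BJ)/def2-TZVP; without the median added the miss is 0.3 kcal/mol; this step is itself among the 170 steps counted. This step's barrier is better taken from ωB97M-V/def2-TZVP, which on the same geometries gives 43.5 kcal/mol.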